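Look first at the ring of reacting atoms in this step, `C[C:6](C)=[N+:7]=[N-:5].Fc1cc(F)cc(C[C:8]#[CH:1])c1>>C[C:6]1(C)[N:7]=[N:5][CH:1]=[C:8]1Cc1cc(F)cc(F)c1`: at the saddle point it has five atoms, C6, N7, N5, C1 and C8. As drawn, from left to right, this step is a 1,3-dipolar cycloaddition of a diazo compound to an alkyne.

What can you read off the drawing? Two bonds form, C6-C8 and N5-C1. C6 carries the two methyl groups and C8 carries the methylene link to the difluorophenyl ring, while C1 is the alkyne carbon with the hydrogen. C6-N7 drops to a single bond. And C8-C1, a triple bond on the left, is drawn as a double bond in the product.

Where was the saddle point found? It was optimised at B3LYP-D3(BJ)/def2-SVP, along with the minima on both sides, and every other level here is a single point on those structures. So ask two things: how high is the barrier, and how far does that number differ from level to level? Unless the sentence names something else, read every energy as electronic energy at B3LYP-D3(BJ)/def2-SVP in the gas phase and every barrier as measured from the separated molecules.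

The step carries a barrier of 9.5 kcal/mol above the separated molecules, in electronic energy at B3LYP-D3(BJ)/def2-SVP in the gas phase. Now change the basis set alone: the calculation gives a barrier of 8.0 kcal/mol above the separated molecules, in electronic energy at B3LYP-D3(BJ)/6-31G(d)//B3LYP-D3(BJ)/def2-SVP in the gas phase. Take another functional with a new basis set, and you get a barrier of 11.0 kcal/mol above the separated molecules, in electronic energy at PBE0-D3(BJ)/def2-TZVP//B3LYP-D3(BJ)/def2-SVP in the gas phase. A further functional on that basis set brings a barrier of 12.7 kcal/mol above the separated molecules, in electronic energy at ωB97M-V/def2-TZVP//B3LYP-D3(BJ)/def2-SVP in the gas phase. The remaining single point has a barrier of 12.3 kcal/mol above the separated molecules, in electronic energy at ωB97X-D/6-311+G(d,p)//B3LYP-D3(BJ)/def2-SVP in the gas phase.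

Now the reaction energies, level by level in that order. You start from a reaction energy of -57.4 kcal/mol between the separate, relaxed molecules of the two sides, in electronic energy at B3LYP-D3(BJ)/def2-SVP in the gas phase. Next comes a reaction energy of -61.4 kcal/mol between the separate, relaxed molecules of the two sides, in electronic energy at B3LYP-D3(BJ)/6-31G(d)//B3LYP-D3(BJ)/def2-SVP in the gas phase. Then you have a reaction energy of -62.2 kcal/mol between the separate, relaxed molecules of the two sides, in electronic energy at PBE0-D3(BJ)/def2-TZVP//B3LYP-D3(BJ)/def2-SVP in the gas phase. After that stands a reaction energy of -60.6 kcal/mol between the separate, relaxed molecules of the two sides, in electronic energy at ωB97M-V/def2-TZVP//B3LYP-D3(BJ)/def2-SVP in the gas phase. The list closes with a reaction energy of -61.9 kcal/mol between the separate, relaxed molecules of the two sides, in electronic energy at ωB97X-D/6-311+G(d,p)//B3LYP-D3(BJ)/def2-SVP in the gas phase.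

How large is each shift in the barrier? Take the change of basis set: set against B3LYP-D3(BJ)/def2-SVP, B3LYP-D3(BJ)/6-31G(d)//B3LYP-D3(BJ)/def2-SVP lowers the barrier, counted from the separated molecules, by 1.5 kcal/mol; both barriers are in electronic energy in the gas phase. For the second functional, set against B3LYP-D3(BJ)/def2-SVP, PBE0-D3(BJ)/def2-TZVP//B3LYP-D3(BJ)/def2-SVP raises the barrier, counted from the separated molecules, by 1.5 kcal/mol; both barriers are in electronic energy in the gas phase. For the next one, set against B3LYP-D3(BJ)/def2-SVP, ωB97M-V/def2-TZVP//B3LYP-D3(BJ)/def2-SVP raises the barrier, counted from the separated molecules, by 3.2 kcal/mol; both barriers are in electronic energy in the gas phase. And for the remaining one, set against B3LYP-D3(BJ)/def2-SVP, ωB97X-D/6-311+G(d,p)//B3LYP-D3(BJ)/def2-SVP raises the barrier, counted from the separated molecules, by 2.8 kcal/mol; both barriers are in electronic energy in the gas phase.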